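We start with what stays put: the methoxyphenyl group, the hydrazone, the fused bicyclic amide and the triazole are the same on both sides of this step. We draw the molecule on the board: `COc1ccc(N/N=C2\C(=O)N(Cc3cn([O:5][C@H:7]4[C@H:1]([OH:4])[C@@H:6]([OH:8])[C@@H:9]([OH:2])[C@@H:3]([CH2:11]O)[O:10]4)nn3)c3ccccc32)cc1` No bond forms or breaks: this is a tetrahydropyran ring leaving its chair. We read the moving part off the drawing as the sugar ring C1-C7-O10-C3-C9-C6, with O10 as its ring oxygen, O5 on C7 tying it to a triazole nitrogen, and C11 on C3 opening the hydroxymethyl arm. O4 on C1 is equatorial, O5 on C7 is equatorial, C11 on C3 is equatorial, O2 on C9 is axial and O8 on C6 is equatorial in the starting chair.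

Our forecaster, blind to every number, sees a comfortable chair and reasons that leaving it forces eclipsing about several ring bonds, above all C1-C6 and C6-C9, which carry hydroxyls. It takes the usual cost for a plain ring of this size as its yardstick and thinks the ring oxygen O10 eases the torsional strain a little, having no hydrogens to eclipse. It pictures O4, O8 and O2 as a chain of weak neighbouring hydrogen bonds in the gas phase, a chain that stretches and partly breaks as dihedrals open at the crest, raising the barrier a little. Past the crest, it supposes, some contacts re-form and the axial O2 finds a better partner, perhaps O8 or the oxygen on C11, recovering part of the cost. It expects O5, an electron-poor oxygen bound to a triazole nitrogen, to favour a pseudo-axial place in the boat, where a lone pair of O10 donates into the C7-O5 bond and offsets some strain. The hydroxymethyl arm follows along, it judges, and the far triazole and the hydrazone-bearing bicyclic unit stay spectators unless they fold back to accept a hydrogen bond.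

We turn to the calculation. From the chair the ring goes over to a boat-like form. The ring's puckering amplitude reads 0.53 Å at the transition state, against 0.55 Å in the chair and 0.71 Å in the boat-like form. Gas phase and electronic energy hold throughout, and the start of the turn is the zero. The level is a learned one: OrbMol v2, a neural network potential that copies ωB97M-V/def2-TZVPD; only one starting conformer was followed. We find that the turn crosses a barrier of 4.5 kcal/mol, and a return barrier of 1.9 kcal/mol guards the end of it. The step ends 2.6 kcal/mol above where it began. The forecast of 10.0 kcal/mol for the barrier was 5.5 kcal/mol too high. On end minus start the forecaster said 5.5 kcal/mol, which is 2.9 kcal/mol too high. This is the first leg of a ring inversion; the way on to the other chair was not computed.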